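Put this reaction on the board and look first at what sits where: `O=[C:4]1[CH2:6][C:2](c2ncco2)=[C:5](c2ccccc2)[CH2:3][O:7]1>>O=[C:4]=[O:7].c1ccc([C:5]([C:2](c2ncco2)=[CH2:6])=[CH2:3])cc1`. On the left you have a ring of six atoms: C4, C6, C2, C5, C3 and O7. C4 is a carbonyl carbon and O7 is the ring oxygen bonded to it, so the ring is a lactone. Next to C4 stands C6, a methylene carbon, and C6 is bonded to C2. C2 carries an oxazole ring, joined through the carbon between that ring's oxygen and nitrogen. C5 carries a phenyl group, and C2 and C5 share the double bond of the six-membered ring. C3 is the second methylene carbon, and it links C5 to O7.

On the right stand two molecules: carbon dioxide and an open diene. The diene keeps the phenyl group on C5 and the oxazole ring on C2, and C3 and C6 are now its methylene ends.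

As drawn, from left to right, this step is a retro-hetero-Diels-Alder loss of carbon dioxide from a 3,6-dihydro-2-pyranone to a diene.

Which bonds have to change? Two bonds break: C6-C4 and C3-O7. The rest you can read off by comparing the two sides. C6-C2 rises to a double bond, and so does C5-C3. C2-C5 drops to a single bond. O7-C4 rises to a double bond, and C4 leaves as carbon dioxide.

What would you expect from these structures alone? Let me give you the reasoning of a forecaster who had no numbers. The forecaster reasoned that the payoff would come only from the conjugation of the new diene with its two ring substituents and from the strong double bonds of carbon dioxide. The forecaster argued that two ordinary single bonds would have to break for that payoff. It guessed a figure for the barrier from this balance.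

The forecaster thought that the two bonds would break out of step. The carbon-oxygen bond should be the weaker and more polarised of the two. C3-O7 should be helped by its place next to the C2-C5 double bond, and positive character developing at C3 should draw support from C5 with its phenyl group, though on this last point the forecaster was probably mistaken: such an allylic charge is shared with C2, not with the middle carbon C5 or its phenyl group. C6-C4 should be the stiffer bond, and it should trail C3-O7. Even so, the forecaster pictured one event with a single transition state and no intermediate. The forecaster assumed that the step would be uphill or near thermoneutral, so the transition state should be late.

Now to the path itself, starting from the reactant end. Energies are given in electronic energy at B3LYP-D3(BJ)/def2-SVP in the gas phase, unless something else is named, and a barrier is counted from the minimum at the reactant end of the path. By bond order is meant the Wiberg bond order in the IAO basis. Keep your eye on the two breaking bonds, and on the energy beside them. Take a first look close to the start of the stretch. 5% into the stretch of the path in which the bonds change, the electronic energy at B3LYP-D3(BJ)/def2-SVP in the gas phase stands at 14.4 kcal/mol above the minimum at the reactant end of the path; C6-C4 is 1.53 Å long (bond order 0.94), C3-O7 is 1.63 Å long (0.83).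

Where does the top of the climb lie? The transition state lies at 54% of the stretch of the path in which the bonds change. The blind forecast that the transition state would be late does not hold: judged by how far the bond changes have come, the transition state is central.

And how high is it? The climb to the saddle point comes out as a barrier in electronic energy above the minimum at the reactant end of the path at B3LYP-D3(BJ)/def2-SVP in the gas phase that comes to 41.2 kcal/mol. Beside it stands a barrier in electronic energy above the minimum at the reactant end of the path at ωB97M-V/def2-TZVP//B3LYP-D3(BJ)/def2-SVP in the gas phase that comes to 47.6 kcal/mol. On the height, the blind forecast of 37.0 kcal/mol for the barrier in electronic energy above the minimum at the reactant end of the path at B3LYP-D3(BJ)/def2-SVP in the gas phase came out 4.2 kcal/mol too low.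

Do the two breaking bonds change together, or one after the other? Take each bond in turn. C3-O7 reaches half of its change at 39% of the stretch of the path in which the bonds change. C6-C4 reaches half of its change at 63% of that stretch. C3-O7 is further along than C6-C4 at the transition state. Concerning the sequence, the blind forecast that C3-O7 would change before C6-C4 along the path holds: along the path C3-O7 changes before C6-C4.

How many stages does the path have? The forecast that the path would run in one stage holds: the path runs in one stage.

Now go on beyond the saddle point and look at the same two bonds again, with the energy beside them. 74% into the stretch of the path in which the bonds change, the electronic energy at B3LYP-D3(BJ)/def2-SVP in the gas phase stands at 35.3 kcal/mol above the minimum at the reactant end of the path; C6-C4 is 1.99 Å long (bond order 0.31), C3-O7 is 2.40 Å long (0.07). The point at 74% of that stretch is not the path's end: its energy stands 37.8 kcal/mol above the minimum at the product end of the path. Overall, the step comes with a reaction energy in electronic energy between the minima at the two ends of the path at B3LYP-D3(BJ)/def2-SVP in the gas phase that comes to -2.5 kcal/mol.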